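The reactant `CC(CN)[N:1]([CH3:6])[CH:8]=[O:7]` is a tertiary formamide. N1 carries three carbon substituents: the formyl carbon C8, the methyl carbon C6, and a secondary carbon of a side chain that ends in a primary amine. C8 bears the hydrogen H8 and the doubly bonded oxygen O7. C6 bears H6 and two further hydrogens. The side chain takes no part in the bond changes. The products as drawn are carbon monoxide `[C-]#[O+]`, the imine `C=NC(C)CN` and dihydrogen `[H][H]`, and the whole change reads `CC(CN)[N:1]([CH:8]=[O:7])[CH3:6]>>[O+:7]#[C-:8].CC(CN)[N:1]=[CH2:6].[H][H]`.

Four bonds change as drawn. H8-H6 forms. C8-H8 breaks, C6-H6 breaks, and N1-C8 breaks. The drawn structures also show that C6-N1 rises to a double bond and C8-O7 to a triple bond. The reacting atoms N1, C8, H8, H6 and C6 make up a ring of five atoms at the transition state.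

From the structures alone, the forecaster reasoned that three strong single bonds are given up against one new bond between the hydrogens and some new multiple bonding. It reasoned that nothing on C6 or on N1 would ease the loss of H6, and that the amide link would have to stretch before the nitrogen lone pair could turn toward C6. A very costly step was therefore expected. On the sequence, the forecaster pictured the two hydrogens meeting while the amide link was only stretched, and it expected carbon monoxide to leave afterwards. The forecaster thought the overall change so costly that the transition state should resemble the products. It also expected a path over one saddle point that would show two stages, hydrogen transfer and then scission at nitrogen.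

Two conventions are needed to follow the path: unless something else is named, an energy here is an electronic energy at B3LYP-D3(BJ)/def2-SVP in the gas phase, and a barrier is counted from the minimum at the reactant end of the path, and bond orders are Wiberg bond orders in the IAO basis.

The place to look is the top of the path, where the separation of the two hydrogens can be set beside their distances to the carbons they leave. The calculation gives that at 50% of the stretch of the path in which the bonds change the electronic energy at B3LYP-D3(BJ)/def2-SVP in the gas phase is 88.8 kcal/mol above the minimum at the reactant end of the path, with H8-H6 at 0.90 Å (bond order 0.61), C8-H8 at 1.62 Å (0.29), C6-H6 at 1.72 Å (0.27), N1-C8 at 1.81 Å (0.57). This point is the saddle point itself, as the transition state comes at 50% of the stretch of the path in which the bonds change. On its position: the blind forecast that the transition state would be late holds: judged by how far the bond changes have come, the transition state is late.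

The height of the climb comes next. The calculation gives an 88.8 kcal/mol barrier in electronic energy above the minimum at the reactant end of the path at B3LYP-D3(BJ)/def2-SVP in the gas phase. On the same geometries a second functional gives a 90.2 kcal/mol barrier in electronic energy above the minimum at the reactant end of the path at ωB97M-V/def2-TZVP//B3LYP-D3(BJ)/def2-SVP in the gas phase. On the height: the blind forecast of 82.0 kcal/mol for the barrier in electronic energy above the minimum at the reactant end of the path at B3LYP-D3(BJ)/def2-SVP in the gas phase came out 6.8 kcal/mol too low.

What of the sequence of the bond changes? For the two bonds to hydrogen that are given up, along the path C6-H6 and C8-H8 change together. For the methyl hydrogen and the amide link, along the path C6-H6 and N1-C8 change together. On the new bond and the amide link: the blind forecast that H8-H6 would change before N1-C8 along the path does not hold: along the path H8-H6 and N1-C8 change together. On the shape of the path: the forecast that the path would run in two stages does not hold: the path has a single stage.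

What remains is the product end, where the question is how far carbon monoxide stands from the nitrogen once dihydrogen is there. The calculation gives that at 99% of the stretch of the path in which the bonds change the electronic energy at B3LYP-D3(BJ)/def2-SVP in the gas phase is 69.2 kcal/mol above the minimum at the reactant end of the path, with H8-H6 at 0.76 Å (bond order 0.96), C8-H8 at 2.24 Å (0.03), C6-H6 at 2.54 Å (0.01), N1-C8 at 2.18 Å (0.18).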